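Every bond stays in place on both sides of this step, and one drawing serves for start and end alike: `[O:7]=[C:1]([N:5]1[CH2:4]c2cnc(N3CCCC3)nc2C[CH2:3]1)[c:2]1[cH:6]c(ccc1F)Cc1n[nH]c(c2c1cccc2)=O`. The phthalazinone, the methylene link, the fluoroaryl ring and the fused pyrimidine with its pyrrolidine all keep their connections. The moving part is the bond C1-N5, which joins the carbonyl carbon C1, carried on the aryl carbon C2, to the ring nitrogen N5. The step is a turn about the carbon-nitrogen bond in a tertiary amide. N5 sits between the ring methylenes C3 and C4, with C4 bonded straight to the pyrimidine and C3 bonded to a further methylene. The origin of both energies and geometries is OrbMol v2, which is a neural network potential.

A blind forecast came first: given the drawing, the type of step and a note on the start, and no number, the forecaster read C1-N5 as an amide bond whose partial double-bond character came from the N5 lone pair donating into the carbonyl C1-O7. Rotation broke that donation, so the forecaster pictured a pyramidal N5 in the transition structure, its lone pair roughly in the carbonyl plane, and a clearly stretched axis. C4, benzylic to the electron-poor pyrimidine, and C3, attached to an ordinary methylene, seemed alike in electronic and steric terms, so the start and end rotamers were taken to lie close in energy, the path being a swap of near-equivalent sides. The aryl ring was judged twisted out of the carbonyl plane by the ortho fluorine and by crowding from the ring methylenes, and so only weakly conjugated with the carbonyl. Such aryl amides were held to have barriers below those of simple alkyl amides, as their starting forms already carry strain and their carbonyls compete less well for the lone pair. The fluoroaryl group was thought to raise the demand on N5 a little, while the pull of the pyrimidine on C4 weakened the donation slightly. With nothing around the molecule in the gas phase to steady the polar starting form, the forecaster placed the barrier lower than in a condensed medium.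

Counting starts at the first minimum, with gas-phase electronic energy, unless said otherwise. The calculation gives a barrier of 17.2 kcal/mol in electronic energy. The path began from one initial conformer. The same path carries a free energy barrier of 17.1 kcal/mol at 298 K and one atmosphere (low modes after Grimme) and a barrier of 18.2 kcal/mol in electronic energy for the way back. For the barrier in electronic energy the forecast stood at 15.0 kcal/mol, 2.2 kcal/mol too low. Counted from the start, the final form is 1.0 kcal/mol lower in electronic energy, and in free energy at 298 K, the end minus the start is -0.9 kcal/mol.

The torsions trace the turn. The side of O7 is held by C3 before the turn and by C4 after the turn. The torsion O7-C1-N5-C3 reads 62° in the transition state, against about -10° before the turn and about -165° after the turn. The dihedral angle O7-C1-N5-C4 goes from about 175° before the turn to -65° at the saddle and to about 0° after the turn. At the transition state C3 and C4 straddle the carbonyl plane and lean toward O7. C1-N5 passes from 1.36 Å through 1.44 Å in the transition structure to 1.36 Å. The guess of 1.45 Å for the axis at the transition state turned out 0.01 Å too long. Around the nitrogen and the carbonyl, the remaining readings run as follows. The total of the bond angles around N5 moves from 360° through about 335° in the transition state to 358°. At the transition state C1-O7 comes to 1.20 Å; it is 1.22 Å before the turn and 1.22 Å after the turn. C1-C2 is 1.49 Å in the transition state, against 1.50 Å before the turn and 1.50 Å after the turn. The forecast treated the aryl ring as a fixed neighbour of the carbonyl. The group joined through C1-C2 turns as well. The twist about C1-C2 (zero when flat) goes from about 55° before the turn to about 5° at the transition state and to about 50° after the turn. Just one of the two paths over the top was computed. Every energy and distance above comes from that same model. OrbMol v2 aims to copy ωB97M-V in def2-TZVPD.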